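The reactant is an open chain in which one oxygen joins a vinyl group to an allyl unit, and the far alkene carbon of that allyl unit carries a tert-butoxy group. The product is an aldehyde with a terminal vinyl group and the tert-butoxy group on the carbon next to that vinyl group.

`CC(C)(C)O/[CH:8]=[CH:9]/[CH2:4][O:6][CH:1]=[CH2:2]>>CC(C)(C)O[C@H:8]([CH2:2][CH:1]=[O:6])[CH:9]=[CH2:4]`

One bond forms, C2-C8, and one bond breaks, O6-C4, within a boat-shaped ring of six reacting atoms.

Bond by bond, the Wiberg order (IAO basis, at B3LYP-D3(BJ)/def2-SVP) at the reactant end of the path, then at the transition state, then at the product end: C2-C8 0.00, 0.26, 0.97; O6-C4 0.92, 0.28, 0.00; C1-O6 1.10, 1.47, 1.93; C4-C9 1.03, 1.53, 1.97; C2-C1 1.85, 1.49, 0.99; C9-C8 1.82, 1.37, 1.00.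

O6-C4 is the bond between the ether oxygen and the allylic methylene group, and C2-C8 joins the methylene end of the vinyl group to the carbon that bears the tert-butoxy group; in the calculation, at the transition state O6-C4, which breaks, has gone through 70% of its change in bond order, the most among the bonds that form or break, and C2-C8, which forms, through 27%, the least.

A synchronicity of 1 would mean that the bonds that form or break (C2-C8 and O6-C4) have all gone through the same share of their change in bond order at the transition state; it is 0.55, and the bonds that only change their order are not counted in it.

Atom by atom, the IAO charge, at B3LYP-D3(BJ)/def2-SVP, in e at the reactant end of the path, the transition state, the product end: C2 -0.41, -0.38, -0.29; C1 0.08, 0.16, 0.26; O6 -0.33, -0.46, -0.37; C4 -0.04, -0.15, -0.29; C9 -0.22, -0.20, -0.13; C8 0.08, 0.14, 0.10.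

O6 is the ether oxygen of the reactant and the carbonyl oxygen of the aldehyde, while C4 is the methylene carbon bonded to it in the reactant and the terminal alkene carbon of the product. The computed charges show that among the labelled atoms O6 and C4 have become more negative on the way to the transition state, by 0.13 e and 0.11 e, more than any other.

About half of the shift in charge on the labelled atoms is done by the transition state.

Added up over the changing bonds that end at one atom, the Wiberg orders at the reactant end of the path, at the transition state and at the product end come to: O6 (O6-C4 and C1-O6): 2.02, 1.75, 1.93, lowest at the transition state; C4 (O6-C4 and C4-C9): 1.95, 1.81, 1.97, lowest at the transition state.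

For this passage of the vinyl ether chain to the aldehyde the calculation finds a 35.4 kcal/mol barrier in electronic energy above the reactant at its lowest located minimum at ωB97M-V/def2-TZVP//B3LYP-D3(BJ)/def2-SVP in the gas phase.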